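We begin with the groups next to the metal, and we put the whole step on the board: `C=C1C(=O)O[C@H](C2=C(C)[C@@H](O)CC2=O)[C@H]1CC[C:6](C)=[O:5].[IrH+:1]<-1<-2<-3<-45(<-[c]6([c-]1(C)[c]4(C)[c]3([c]62C)C)C)<-[NH:7](CC[O:3]5)C>>C=C1C(=O)O[C@H](C2=C(C)[C@@H](O)CC2=O)[C@H]1CC[C@@H:6](C)[OH:5].[Ir+:1]<-1<-2<-3<-45(<-[c]6(C)[c]4([c]1([c-]3([c]26C)C)C)C)[N:7](CC[O:3]5)C`. The ligands of Ir1 at the start include pentamethylcyclopentadienyl and an amino alkoxide. An arrow marks a ligand atom that lends electrons to the metal, and arrows from neighbouring carbons stand for one side-on hold. The step is the reduction of a carbonyl group by an iridium hydride and the amine bound beside it. Reading the drawing, we see Ir1 carrying the hydrogen H1, while N7 carries H7 and a methyl group; the partner is a methyl ketone, C6-O5, at the end of a chain on a lactone ring, and that ring has a hydroxylated cyclopentenone ring as its neighbour. The source of both energies and geometries is a neural network potential named OrbMol v2. The whole is neutral, as the charges drawn on the metal and on its ring cancel. The two molecules lie together as a single complex at the start and at the end. In the drawing C6-H1 and O5-H7 form, and Ir1-H1 and N7-H7 break.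

The forecaster was given the drawing, the kind of step, the method and a note on the starting form, and no number. The forecaster read the start as a saturated, electron-rich iridium hydride, with the methylated ring and the anionic alkoxide O3 pushing density onto the metal and making H1 strongly hydridic. It took H7 to be acidic enough to hold O5 by a hydrogen bond, a contact probably present in the starting minimum, which raised the barrier a little when counted from there. The forecaster judged the acceptor a plain methyl alkyl ketone, only a moderate electrophile, with the lactone, enone and free hydroxyl remote from C6 and the methylated ring imposing a modest steric cost at the approach. It pictured a concerted, asynchronous passage through a ring of atoms, with hydride transfer leading and the proton lagging. For the product, an unsaturated amido alkoxide, it weighed donation from nitrogen and oxygen into the empty metal orbital and the new bonds to hydrogen against the lost hydrogen bond and lost metal saturation, and it settled on a balanced, slightly uphill step with the alcohol loosely attached. From that near balance it reasoned that the hydride transfer ran slightly late, with H1 still well short of C6 at the saddle point and its bond to Ir1 only somewhat stretched.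

Now we turn to the calculation, energies first and geometry after them. OrbMol v2 approximates ωB97M-V/def2-TZVPD, and a small network taught at that level on similar steps corrected its electronic energies. The electronic energies include no zero-point energy, while a hydrogen moves in this step. The zero is the starting minimum, with gas-phase electronic energy. The step has to cross a 22.8 kcal/mol barrier. A single conformer and arrangement of the partners was followed, and a lower one is not ruled out. And what does the finish cost? The end lies 4.6 kcal/mol above the start. The guess of 12.0 kcal/mol for the barrier ended up 10.8 kcal/mol too low, and the guess for the end minus the start, 3.0 kcal/mol, ended up 1.6 kcal/mol too low.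

How far has the hydride travelled at the top? At the outset Ir1-H1 is 1.59 Å, at the top 1.91 Å, and C6-H1 runs from 1.23 Å at the top to 1.10 Å at the finish. For Ir1-H1 at the saddle the forecast came to 1.73 Å, 0.18 Å too short, and the guess for C6-H1 at the saddle, 1.58 Å, came out 0.35 Å too long. We follow the proton next. At the outset N7-H7 is 1.02 Å, at the top 1.18 Å, and O5-H7 is 0.97 Å at the finish. The hydride still bridges metal and carbon at the saddle point, nearer to carbon, while the proton is on the move. No length is given for O5-H7 at the transition state, where the method is less certain. We add the alignment of the atoms along each path. The angle Ir1-H1-C6 measures 156° at the top, and the angle N7-H7-O5 measures 171° at the top. The carbonyl and the chelate complete our column on the board. O5-C6 goes from 1.21 Å at the outset to 1.33 Å at the top and to 1.42 Å at the finish. Ir1-N7 measures 2.09 Å at the top, against 2.16 Å at the outset and 1.96 Å at the finish, and Ir1-O3 is 2.03 Å at the top, against 2.09 Å at the outset and 1.98 Å at the finish.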